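We start where the forecaster started. It could see the structures, the bonds that change, the level and the medium. It could see no number of the calculation. So let us put on the board what it had in front of it: `N#C[C:10]1=[C:4](C2CC2)[O:8][C:3](=[O:2])[C:1]1=[O:9]>>N#C[C:10]([C:4](C1CC1)=[O:8])=[C:1]=[O:9].[C-:3]#[O+:2]`.

As drawn, from left to right, this step is a loss of carbon monoxide from a furan-2,3-dione to an alpha-oxoketene.

We read the drawing slowly. The ring as drawn has five members. Going round it we meet C1, C3, O8, C4 and C10. C3 carries O2 as a carbonyl group, and C1 carries O9 in the same way. C10 bears the cyano group, C4 bears the cyclopropyl group, and these two ring carbons share the ring double bond. O8-C3 and C3-C1 break, so C3 leaves the ring with O2 as carbon monoxide. What stays behind is an open chain. In it O8-C4 rises to a double bond, C1-C10 rises to a double bond, and C10-C4 drops to a single bond, while in the carbon monoxide C3-O2 rises to a triple bond.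

Now we follow the forecaster. The forecaster reasoned that C3-C1 should stretch the more of the two because that stretch would turn C1 toward a ketene carbon at small cost. The forecaster thought that O8-C3 would let go later because O8 should keep hold of C3 until the leaving fragment looked like a carbonyl. At the saddle point C3-C1 should then be well extended and O8-C3 should be only mildly elongated from its ester length. The forecaster expected the cyano group and the cyclopropyl group each to lower the barrier somewhat. The forecaster judged that the barrier would be the price of two bonds breaking in one event minus the gain of a ketene and a carbonyl. The forecaster pictured a central saddle point with one bond far along and the other just beginning.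

Now we open the calculation. Here the level is ωB97M-V/def2-TZVP//B3LYP-D3(BJ)/def2-SVP in the gas phase, energies are told in electronic energy and a barrier is measured from the reactant at its lowest located minimum, save where something else is named. The path runs in one stage, and its saddle point has a single imaginary frequency of 164i cm-1.

How high is that saddle point? The barrier in electronic energy above the reactant at its lowest located minimum in the gas phase, always with the saddle point and the minima on both sides as optimised at B3LYP-D3(BJ)/def2-SVP, comes to 28.3 kcal/mol at B3LYP-D3(BJ)/def2-SVP, 32.6 kcal/mol at PBE0-D3(BJ)/def2-TZVP, 28.1 kcal/mol at ωB97X-D/6-311+G(d,p), 32.4 kcal/mol at ωB97X-D/def2-SVP and 26.3 kcal/mol at ωB97M-V/def2-TZVP. The blind forecast of 33.0 kcal/mol for the barrier in electronic energy above the reactant at its lowest located minimum at ωB97M-V/def2-TZVP//B3LYP-D3(BJ)/def2-SVP in the gas phase proved 6.7 kcal/mol too high. For the step as a whole we note a 15.2 kcal/mol reaction energy at ωB97M-V/def2-TZVP//B3LYP-D3(BJ)/def2-SVP in the gas phase, in electronic energy, between the separate, relaxed molecules of the two sides.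

Let us take the two breaking bonds one at a time. The carbon-oxygen bond opens with an O8-C3 distance of 1.41 Å at the reactant end of the path and arrives at an O8-C3 distance of 2.18 Å at the transition state. The forecast of 1.72 Å for O8-C3 proved 0.46 Å too short. On the carbon-carbon bond we write down a C3-C1 distance of 1.56 Å at the reactant end of the path and then a C3-C1 distance of 2.20 Å at the transition state. The forecast of 2.10 Å for C3-C1 proved 0.10 Å too short, which counts as a hit. But O8-C3 has lengthened more on the way to the saddle point, so the guess that C3-C1 would stretch the more does not hold.

What is moving in the mode that carries us across? O8-C3 makes up 31% of the stretching of the two breaking bonds in the imaginary mode, and C3-C1 makes up 69% of the stretching of the two breaking bonds in the imaginary mode.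

We turn from distances to bond orders and charges, and the bond orders are of Wiberg's kind, in the IAO basis and the charges are IAO charges, at B3LYP-D3(BJ)/def2-SVP. The bond order of O8-C3 at the transition state, 0.17, is smaller than that of C3-C1, 0.27. Around the rest of the ring the saddle point has an O8-C4 bond order of 1.65 at the transition state, a C1-C10 bond order of 1.39 and a C10-C4 bond order of 1.07. The two carbonyl groups, for their part, carry a C3-O2 bond order of 2.44 and a C1-O9 bond order of 2.04.

Now the charges, each beside its starting value. The departing carbon goes from 0.47 e on C3 at the reactant end of the path to 0.24 e on C3 at the transition state. At the ring oxygen we go from -0.31 e on O8 at the reactant end of the path to -0.42 e on O8 at the transition state. The carbon that keeps O9 goes from 0.31 e on C1 at the reactant end of the path to 0.47 e on C1 at the transition state.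

One number gathers both breaking bonds: the saddle point has a synchronicity of 0.91 at the transition state. How far along their way have the two come? O8-C3 has covered 82% of the way to its product bond order at the transition state, and C3-C1 has covered 69% of the way to its product bond order. So the guess that O8-C3 would let go later does not hold: both bonds are far along, and O8-C3 is ahead. On average the two breaking bonds stand at 76% of their change in bond order. On where the saddle point sits along the path, the blind forecast that the transition state would be central does not hold: the saddle point is late.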